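At the reactant end of the path stand two molecules, the alcohol `FC(F)[CH2:9][OH:3]` and the carbonyl compound `CC(C)[C:7](C)=[O:4]`. The reaction as drawn is `FC(F)[CH2:9][OH:3].CC(C)[C:7](C)=[O:4]>>FC(F)[CH:9]=[O:3].CC(C)[C@@H:7](C)[OH:4]`. As drawn, from left to right, this step is an uncatalysed transfer of two hydrogens from an alcohol to a carbonyl group.

Reading the labels of the alcohol, C9 carries the difluoromethyl group, the oxygen O3, the hydrogen H9 and one further hydrogen, while O3 carries H3. In the carbonyl compound, C7 carries a methyl group and an isopropyl group and is doubly bonded to O4, which bears no hydrogen. On the right-hand side stand the aldehyde `[O:3]=[CH:9]C(F)F` and the alcohol `CC(C)[C@@H:7](C)[OH:4]`, with the former H9 bonded to C7 and the former H3 bonded to O4. Two bonds must form, H9-C7 and H3-O4, and two must break, H9-C9 and O3-H3. In the same drawing C9-O3 rises to a double bond and C7-O4 drops to a single bond. The fluorines of the difluoromethyl group and the methyl and isopropyl groups on C7 are drawn alike on both sides. What remains open is the height of the way across, the place of its summit and the relative timing of the two hydrogens. These are matters for the calculation.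

The setting, unless another is named: electronic energy, B3LYP-D3(BJ)/def2-SVP, the gas phase, with a barrier measured from the complex of the two partners. The bond orders are of Wiberg's kind, in the IAO basis.

Following the path from the reactant end, attention belongs on H9 and H3. The bonds to read are H9-C7, H3-O4, H9-C9 and O3-H3. 4% into the stretch of the path in which the bonds change, the electronic energy at B3LYP-D3(BJ)/def2-SVP in the gas phase stands at 17.5 kcal/mol above the complex of the two partners; H9-C7 is 1.79 Å long (bond order 0.06), H3-O4 is 1.55 Å long (0.14), H9-C9 is 1.10 Å long (0.87), O3-H3 is 0.98 Å long (0.73).

Where, then, does the transition state lie? The transition state is reached at 38% of the stretch of the path in which the bonds change. How high does it stand? The climb to it comes out as a barrier of 36.6 kcal/mol above the complex of the two partners, in electronic energy at B3LYP-D3(BJ)/def2-SVP in the gas phase. Beside that figure stands a barrier of 41.4 kcal/mol above the complex of the two partners, in electronic energy at ωB97M-V/def2-TZVP//B3LYP-D3(BJ)/def2-SVP in the gas phase. How far have the bond orders moved at that saddle point? The four forming and breaking bonds have made 53% of their change in bond order at the transition state, on average: by that measure (under 40% early, over 60% late) it is central; where it lies on the way, in per cent of the stretch, is another measure.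

Do the bonds change together or one after the other? Along the path H3-O4 and H9-C7 change together, and along the path the bonds change in one stage. Taking the two forming bonds, H9-C7 has made half of its change by 39% of the stretch of the path in which the bonds change, and H3-O4 has made half of its change by 35% of that stretch. Around H3, H3-O4 and O3-H3 are about equally far along at the transition state. Around H9, H9-C9 and H9-C7 are about equally far along at the transition state.

In the structures drawn on the right, C7 carries the former H9 and O4 carries the former H3. The same bonds are read once more in the closing part of the stretch. 97% into the stretch of the path in which the bonds change, the electronic energy at B3LYP-D3(BJ)/def2-SVP in the gas phase stands at 24.2 kcal/mol above the complex of the two partners; H9-C7 is 1.11 Å long (bond order 0.85), H3-O4 is 0.97 Å long (0.81), H9-C9 is 1.81 Å long (0.08), O3-H3 is 1.84 Å long (0.06). The point at 97% of that stretch is not the path's end: its energy stands 10.3 kcal/mol above the minimum at the product end of the path. The step comes with a 13.9 kcal/mol reaction energy between the minima at the two ends of the path, in electronic energy at B3LYP-D3(BJ)/def2-SVP in the gas phase.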